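The forecaster could see the two structures, the bonds that change, the level and the medium, and it saw no figure from the calculation: no barrier, no length, no charge. The reaction on the page is `FC(F)(F)c1cccc(/[CH:8]=[S+:9]/[O-:3])c1.FC(F)(F)[C:5]#[CH:4]>>FC(F)(F)c1cccc([C@H:8]2[S:9][O:3][C:5](C(F)(F)F)=[CH:4]2)c1`.

As drawn, from left to right, this step is a 1,3-dipolar cycloaddition of a sulfine (a thiocarbonyl oxide) to an alkyne.

Partner A is `[O-:3]/[S+:9]=[CH:8]/c1cccc(C(F)(F)F)c1`, which bears O3, C8 and S9, and partner B is `[CH:4]#[C:5]C(F)(F)F`, which bears C4 and C5. On partner A the atoms C8, S9 and O3 are joined in a chain, with a positive charge drawn on S9 and a negative charge on O3, and C8 carries a hydrogen and an aryl ring that bears a trifluoromethyl group. Partner B is a small molecule: a triple bond between C4 and C5, a hydrogen on C4 and a trifluoromethyl group on C5. Two bonds must form, C8-C4 and O3-C5. The product is a ring of five atoms, running C8, S9, O3, C5, C4 and back to C8. The drawn C8-S9 double bond drops to a single bond, and the C4-C5 triple bond ends up as a double bond.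

From these drawings the forecaster reasoned that the trifluoromethyl group on the alkyne would pull electron density out of the triple bond. It reasoned that C8 would carry the larger coefficient in the occupied frontier orbital of partner A. It thought that oxygen-carbon bond formation should be the looser of the two, so the O3-C5 distance should be distinctly longer than the C8-C4 distance. The forecaster judged that turning the two molecules into a ring with two new sigma bonds should release energy, so the transition state should be early, with long forming bonds. The forecaster thought that the trifluoromethyl group on the aryl ring would weaken the electron supply from partner A somewhat, while conjugation to the forming ring would keep the barrier in check. From all this it expected one figure for the barrier and one distance for each forming bond.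

Now the optimised structure. For the new carbon-carbon contact it has C8-C4 at 2.24 Å at the transition state. The forecast of 2.20 Å for C8-C4 was 0.04 Å too short, which counts as a hit. At the oxygen end the structure has O3-C5 at 2.10 Å. The forecast of 2.38 Å for O3-C5 was 0.28 Å too long. The guess that O3-C5 would be distinctly longer than C8-C4 does not hold: O3-C5 is the shorter of the two. For scale, the finished ring has C8-C4 at 1.51 Å at the product end of the path and O3-C5 at 1.35 Å.

How far have the bonds come at that point? By bond order is meant the Wiberg bond order in the IAO basis, by charge the IAO charge, at B3LYP-D3(BJ)/def2-SVP. Along the path the bonds change in one stage. The carbon of partner A has a charge of -0.37 e on C8 at the reactant end of the path and a charge of -0.27 e on C8 at the transition state. Its oxygen has a charge of -0.76 e on O3 at the reactant end of the path and a charge of -0.67 e on O3 at the transition state. On partner B the hydrogen-bearing carbon has a charge of -0.17 e on C4 at the reactant end of the path and a charge of -0.21 e on C4 at the transition state. The bonds of the starting molecules stand with C8-S9 with a bond order of 1.31, C4-C5 with a bond order of 2.50 and O3-S9 with a bond order of 1.16. As for the new bonds, the bond order of C8-C4 at the transition state, 0.32, and that of O3-C5, 0.30, are about the same. C8-C4 has covered 31% of the way to its product bond order at the transition state, and O3-C5 has covered 27% of the way to its product bond order. On average the two forming bonds stand at 29% of their change in bond order. The blind forecast that the transition state would be early holds: the transition state is early.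

Next come the frontier orbitals. Partner A has the HOMO of partner A at -6.6 eV at B3LYP-D3(BJ)/def2-SVP and the LUMO of partner A at -3.0 eV at B3LYP-D3(BJ)/def2-SVP. Partner B has the HOMO of partner B at -8.9 eV at B3LYP-D3(BJ)/def2-SVP and the LUMO of partner B at -0.3 eV at B3LYP-D3(BJ)/def2-SVP. The gap from the HOMO of partner A to the LUMO of partner B at B3LYP-D3(BJ)/def2-SVP, 6.3 eV, is larger than the gap from the HOMO of partner B to the LUMO of partner A at B3LYP-D3(BJ)/def2-SVP, 5.9 eV.

Turning to energies, barriers are counted from the separated molecules; unless something else is named they are given in electronic energy, in the gas phase, at ωB97M-V/def2-TZVP//B3LYP-D3(BJ)/def2-SVP. The step as drawn comes with a reaction energy in electronic energy between the separate, relaxed molecules of the two sides at ωB97M-V/def2-TZVP//B3LYP-D3(BJ)/def2-SVP in the gas phase that comes to -56.6 kcal/mol. Reshaping the two molecules for the transition state has its price: the electronic distortion energy of partner A at B3LYP-D3(BJ)/def2-SVP in the gas phase, 9.7 kcal/mol, and that of partner B, 9.7 kcal/mol, are about the same. The reshaped pair also has an electronic interaction energy of -10.9 kcal/mol between the two distorted partners at the transition state at B3LYP-D3(BJ)/def2-SVP in the gas phase. The 9.7 kcal/mol of electronic energy to distort partner A, the 9.7 kcal/mol of electronic energy to distort partner B and the electronic interaction energy of -10.9 kcal/mol between them add up to the barrier of 8.5 kcal/mol in electronic energy above the separated molecules at B3LYP-D3(BJ)/def2-SVP in the gas phase. Now the climb itself, for which the calculation gives a barrier of 17.3 kcal/mol in electronic energy above the separated molecules at ωB97M-V/def2-TZVP//B3LYP-D3(BJ)/def2-SVP in the gas phase. The blind forecast of 14.0 kcal/mol for the barrier in electronic energy above the separated molecules at ωB97M-V/def2-TZVP//B3LYP-D3(BJ)/def2-SVP in the gas phase was 3.3 kcal/mol too low.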